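`COc1cccc([C:5](=[O:2])/[CH:4]=[CH:9]\[O:6][C:8](C)=O)c1>>COc1cccc(/[C:5]([O:2][C:8](C)=O)=[CH:4]/[CH:9]=[O:6])c1`

`C[C:8](=O)[O:6]/[CH:9]=[CH:4]\[C:5](c1ccccn1)=[O:2]>>C[C:8](=O)[O:2]/[C:5](c1ccccn1)=[CH:4]\[CH:9]=[O:6]`

Each of the two reactions drawn here, read from left to right, is a 1,5-shift of an acyl group between the two oxygens of an enol ester of a 1,3-dicarbonyl compound.

Both reactions share one three-carbon chain and one migrating group. In each reactant, C5 is a ketone carbon with O2 as its carbonyl oxygen. C5 is joined to C4, C4 is double-bonded to C9, and C9 carries O6, which holds an acetyl group through that group's carbonyl carbon, C8. The 3-methoxyphenyl member and the 2-pyridyl member are both enol acetates, with an aromatic ring on the ketone carbon.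

In both reactions the new bond O2-C8 forms and O6-C8 breaks. The acetyl group passes from O6 to O2, with its methyl group and its own carbonyl oxygen unchanged. Along the chain, O2-C5 drops to a single bond, C5-C4 rises to a double bond, C4-C9 drops to a single bond, and C9-O6 rises to a double bond.

The group that changes is the ring on C5. In the 3-methoxyphenyl member it is a benzene ring bearing a methoxy group meta to the carbon joined to C5. In the 2-pyridyl member it is a pyridine ring joined to C5 through the carbon next to the ring nitrogen. The ring therefore stands directly on C5, and C5 is next to O2, one end of the forming bond. No ring atom belongs to O2-C8 or O6-C8.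

Each product is again an enol acetate: C5 bears the ring and O2, C5 is double-bonded to C4, and C9 with O6 is now an aldehyde group.

A gap is called only where it is larger than 1.0 kcal/mol; no structure is optimised anew for either level: the geometries are those of B3LYP-D3(BJ)/def2-SVP; a barrier means, for both members, the height above the reactant at its lowest located minimum; the numbers compared are electronic energies in the gas phase.

For the 3-methoxyphenyl member the barrier at B3LYP-D3(BJ)/def2-SVP is 13.2 kcal/mol, for the 2-pyridyl member it is 14.4 kcal/mol: the 3-methoxyphenyl member has the lower one, by 1.2 kcal/mol.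

At ωB97M-V/def2-TZVP the calculation gives 16.1 kcal/mol for the 3-methoxyphenyl member and 17.4 kcal/mol for the 2-pyridyl member; the gap is 1.3 kcal/mol, and the lower barrier is the 3-methoxyphenyl member's.

With the change of level the 3-methoxyphenyl member's barrier moves by +2.9 kcal/mol and the 2-pyridyl member's by +3.0 kcal/mol; the gap, the 2-pyridyl member's barrier less the 3-methoxyphenyl member's, goes from +1.2 kcal/mol to +1.3 kcal/mol: a move of 0.1 kcal/mol.

With 311 pairs of 235 reactions of this class counted, 1.9 kcal/mol is the median size of a barrier's move and 0.4 kcal/mol that of a gap's; eight of ten gaps move by 0.8 kcal/mol or less; 175 of the pairs have a gap that is called at B3LYP-D3(BJ)/def2-SVP: at ωB97M-V/def2-TZVP the order is kept in 146 of these, turned round in none and too close to call in 29; this pair is among those counted.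

When a further pair of the class is taken up, the gap at B3LYP-D3(BJ)/def2-SVP carries over to ωB97M-V/def2-TZVP as it is, within 0.8 kcal/mol in eight cases of ten; a barrier by itself moves by 1.9 kcal/mol in the median, at least twice as far as a gap (0.4 kcal/mol); how true either level is lies outside these numbers.

For this pair the gap's move is 0.1 kcal/mol: within the 0.8 kcal/mol of eight in ten; the 3-methoxyphenyl member has the lower barrier at B3LYP-D3(BJ)/def2-SVP and at ωB97M-V/def2-TZVP alike: the order holds.

How often such an estimate holds was counted on some computed cases of the class; for further cases it may hold less often.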